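Which bonds have to be made and which broken in `C[C:1](C)=[N+:9]([O-])[O-].CC(C)(CC#N)[CH:6]=[O:4]>>CC(C)(CC#N)[C@@H:6]([C:1](C)(C)[N+:9](=O)[O-])[O-:4]`? One bond forms, C1-C6, and the drawing shows none breaking. C1-N9 drops to a single bond, C6-O4 drops to a single bond, and one bond from N9 to oxygen rises to a double bond. The step drawn here, read from left to right, is an addition of a nitronate to an aldehyde, the carbon-carbon step of the Henry reaction. Partner A is `C[C:1](C)=[N+:9]([O-])[O-]`, which bears C1 and N9, and partner B is `CC(C)([CH:6]=[O:4])CC#N`, which bears O4 and C6.

Before any number, what do the structures themselves say? C1 carries two methyl groups and is double-bonded to N9, which holds two oxygens. Partner A bears a net negative charge as drawn, and partner B is neutral. C6 carries one hydrogen and the double bond to O4, and its neighbour is a carbon with two methyl groups and a chain ending in the cyano group. In the product, the formal negative charge stands on O4. The drawing alone leaves several things open. How long is the new bond at the saddle point? What has become of the two double bonds there? Where does the charge go?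

Start with the geometry. The optimised structure has a C1-C6 distance of 1.94 Å at the transition state, against a C1-C6 distance of 1.69 Å at the product end of the path. A distance alone leaves the bond orders unknown, and they are the next thing to ask about. Charges are IAO charges and bond orders are Wiberg bond orders in the IAO basis, at B3LYP-D3(BJ)/ma-def2-SVP (with p functions on hydrogen). C1-C6 has made 69% of its change in bond order at the transition state, with a C1-C6 bond order of 0.54. The two drawn double bonds show a C1-N9 bond order of 1.07 and a C6-O4 bond order of 1.40. Where does this place the structure between reactant and product? The saddle point is late.

Which partner gives electrons? A sceptic wants the charge itself here. Partner A has given up 0.54 e of charge at the transition state, and partner B has taken up 0.54 e of charge at the transition state. Do the frontier orbitals point in the same direction? The gap from the HOMO of partner B to the LUMO of partner A at B3LYP-D3(BJ)/ma-def2-SVP (with p functions on hydrogen), 7.8 eV, is larger than the gap from the HOMO of partner A to the LUMO of partner B at B3LYP-D3(BJ)/ma-def2-SVP (with p functions on hydrogen), 3.6 eV. And what does the receiving carbon itself show? The calculation has 0.29 e on C6 at the reactant end of the path and 0.18 e on C6 at the transition state.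

Only now comes the question of height, and its terms have to be fixed beforehand: barriers are counted from the complex of the two partners; unless something else is named they are given in electronic energy, in a conductor-like polarizable continuum model of dimethyl sulfoxide, at ωB97M-V/def2-TZVP//B3LYP-D3(BJ)/ma-def2-SVP (with p functions on hydrogen); the geometries were optimised in that medium too. The climb comes out as an 11.1 kcal/mol barrier in electronic energy above the complex of the two partners at ωB97M-V/def2-TZVP//B3LYP-D3(BJ)/ma-def2-SVP (with p functions on hydrogen) in a conductor-like polarizable continuum model of dimethyl sulfoxide. What does it cost to bend each partner into shape, and what comes back from their contact? The 13.5 kcal/mol of electronic energy to distort partner A, the 22.8 kcal/mol of electronic energy to distort partner B and the electronic interaction energy of -30.7 kcal/mol between them add up to the barrier of 5.6 kcal/mol in electronic energy above the separated molecules at B3LYP-D3(BJ)/ma-def2-SVP (with p functions on hydrogen) in a conductor-like polarizable continuum model of dimethyl sulfoxide. Where does the step end? The calculation closes the path with a reaction energy of 6.7 kcal/mol in electronic energy between the minima at the two ends of the path at ωB97M-V/def2-TZVP//B3LYP-D3(BJ)/ma-def2-SVP (with p functions on hydrogen) in a conductor-like polarizable continuum model of dimethyl sulfoxide.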